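`CCC/[N:3]=[CH:2]/[CH:8]=[CH:4]\[O:1][SiH:7](C)C`

N3-Si7 has to be made and O1-Si7 has to be broken in the reaction `CCC/[N:3]=[CH:2]/[CH:8]=[CH:4]\[O:1][SiH:7](C)C>>CCC[N:3](/[CH:2]=[CH:8]\[CH:4]=[O:1])[SiH:7](C)C`. The step drawn here, read from left to right, is a 1,5-shift of a silyl group from oxygen to nitrogen. Read from the nitrogen end, the reactant is an open chain of five atoms, N3, C2, C8, C4 and O1, with Si7 attached at the oxygen end. N3 carries a propyl group and is joined to C2 by a double bond, which makes this end of the chain an imine. C2 bears one hydrogen and is linked to C8 by a single bond. C8 and C4 each bear one hydrogen and share a carbon-carbon double bond, drawn with C2 and O1 on the same side. C4 is attached to O1 by a single bond, and O1 is bonded to Si7, so this end of the chain is a silyl enol ether. Si7 carries one hydrogen and two methyl groups. Both molecules are neutral isomers, with no formal charge on any atom. The silicon bonds are not the whole change, for the chain between N3 and O1 is rewritten as well: N3-C2 drops to a single bond, C2-C8 rises to a double bond, C8-C4 drops to a single bond, and C4-O1 rises to a double bond. In the product, N3 bears the propyl group, C2 and Si7, and the new double bond between C2 and C8 makes an enamine, drawn with N3 and C4 on the same side. C4 and O1 now form an aldehyde group, and O1 bears no silicon. Counted from the reactant at its lowest located minimum; in this class one molecule passes through the saddle point; all at B3LYP-D3(BJ)/def2-SVP in the gas phase, the geometries and harmonic frequencies too. Added here is the change in zero-point energy, the energy that a molecule's vibrations keep even at absolute zero. 3.8 kcal/mol in electronic energy, 4.6 kcal/mol with zero-point energy: a correction of +0.8 kcal/mol. Over 46 counted reactions of the class: a median of +0.5 kcal/mol, +0.3 kcal/mol to +0.9 kcal/mol for four in five. What to try on a further reaction of the class: add 0.5 kcal/mol, allow a margin of 0.4 kcal/mol; at least four cases in five stayed inside that. Here: 3.8 kcal/mol plus 0.5 kcal/mol makes 4.3 kcal/mol, against 4.6 kcal/mol computed: 0.3 kcal/mol apart, inside the margin.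

How often such an estimate holds was counted on some computed cases of the class; for further cases it may hold less often.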